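`CC(=O)O[C:2]1=[CH:6][C@@H:3](C)[O:5][C:7](=O)[CH2:1]1`

Two ring bonds have to break here, C1-C7 and C3-O5, and no pair of atoms that stands apart in the reactant becomes bonded in the products. Of the four ring bonds that remain, C1-C2, C6-C3 and O5-C7 each rise to a double bond, and C2-C6 drops to a single bond. The whole change is `CC(=O)O[C:2]1=[CH:6][C@@H:3](C)[O:5][C:7](=O)[CH2:1]1>>CC(=O)O[C:2](/[CH:6]=[CH:3]\C)=[CH2:1].O=[C:7]=[O:5]`.

The starting material is a six-membered cyclic ester with one carbon-carbon double bond in the ring, `CC(=O)OC1=C[C@@H](C)OC(=O)C1`. Its labelled form is `CC(=O)O[C:2]1=[CH:6][C@@H:3](C)[O:5][C:7](=O)[CH2:1]1`. Going round the ring, the ring oxygen O5 is bonded to the carbonyl carbon C7, C7 to the methylene carbon C1, C1 to C2, C2 to C6 through the ring double bond, C6 to C3, and C3 back to O5. Besides its two ring neighbours, C7 carries the carbonyl oxygen. C2 bears an acetoxy group, attached through its ester oxygen. C6 carries one hydrogen. C3 carries one hydrogen and a methyl group, and it is the stereogenic centre of the ring.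

Two molecules result. One is carbon dioxide, `O=[C:7]=[O:5]`, built from C7, O5 and the carbonyl oxygen. The other is the open-chain diene `[CH2:1]=[C:2](/[CH:6]=[CH:3]\C)OC(C)=O`, whose chain runs through C1, C2, C6 and C3 and ends in the methyl group. No hydrogen changes its carbon. In the diene, C1 is a terminal methylene end. The acetoxy group stays on C2, an inner carbon of the diene, and the methyl group stays on C3, at the other end of the chain. C3 is now a carbon of the double bond to C6, drawn in the (Z) form, with the methyl group and C2 on the same side.

A card of this reaction's class is counted over 55 reactions that we have computed ourselves, each with a path that joins its two ends; each is, as drawn, a retro-hetero-Diels-Alder loss of carbon dioxide from a 3,6-dihydro-2-pyranone to a diene; all of them are computed here along the path that forms the new stereogenic double bond in the (Z) form, and start from a 3,6-dihydro-2-pyranone with groups at position 6 and on the double bond. The level is ωB97M-V/def2-TZVP//B3LYP-D3(BJ)/def2-SVP in the gas phase, the energies are electronic, and a barrier counts from the minimum at the reactant end of the path. Eight of ten barriers of the card lie between 42.1 kcal/mol and 50.2 kcal/mol; the median is 46.4 kcal/mol. The card's test on itself: each member is left out in turn and given the median of the others; the mean absolute error is 2.9 kcal/mol, and 31% of the estimates lie within two kcal/mol. Made without this reaction, the estimate is 46.4 kcal/mol. Calculated, the barrier is 47.1 kcal/mol. Among the card's barriers this one lies inside the span that holds eight of ten. The estimate came out 0.7 kcal/mol too low, a miss smaller than the card's mean error of 2.9 kcal/mol. At the saddle point, C1-C7 measures 1.72 Å to 1.79 Å in eight of ten of the card's reactions, 1.76 Å by the card's estimate and 1.75 Å in the calculation; C3-O5 measures 2.19 Å to 2.29 Å in eight of ten of the card's reactions, 2.25 Å by the card's estimate and 2.27 Å in the calculation. By how far its bonds have changed, this is a central transition state.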